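In `COC(=O)[C:2](C#N)=[N+:8]=[N-:9]` the carbon C2 carries a methyl ester group and a cyano group and is joined to the diazo unit N8, N9, in which N8 is drawn with a positive and the terminal N9 with a negative formal charge. In `O=[N+]([O-])[CH:4]=[CH2:7]` the carbon C4 bears the nitro group, and C7 is an unsubstituted methylene end. The product `COC(=O)[C@@:2]1(C#N)[N:8]=[N:9][CH2:7][C@@H:4]1[N+](=O)[O-]` contains a ring of five atoms, built from C2, N8, N9, C7 and C4. Two bonds form. C2-C4 is a new bond between the two substituted carbons, and N9-C7 is a new bond between the terminal nitrogen and the methylene end. In the drawing, C2-N8 drops to a single bond, and C4-C7 drops to a single bond as well. The formal charges on N8 and N9 are gone in the product. At the transition state the reacting atoms form a ring of five atoms, with the ester carbonyl group s-cis to the reacting C2-N8 double bond.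

The drawn structures leave several things open. Do the bonds change in a single sweep, or does the path pause at some point? Where in that change does the transition state lie? How high is the barrier? How long are the two new bonds at the top, and how long are they on the product side?

A word on the measure of bonding is needed at the outset: the bond orders are of Wiberg's kind, in the IAO basis. As for the course of the path, along the path the bonds change in one stage. On the position of the saddle point, judged by how far the bond changes have come, the transition state is central.

Heights need a convention: what follows is electronic energy at B3LYP-D3(BJ)/def2-SVP in the gas phase wherever nothing else is named, with each barrier counted from the complex of the two partners. The place to inspect now is the top of the profile, with attention to the two contacts that close the ring. The calculation finds that at 48% of the stretch of the path in which the bonds change the electronic energy at B3LYP-D3(BJ)/def2-SVP in the gas phase is 24.5 kcal/mol above the complex of the two partners, with C2-C4 at 2.25 Å (bond order 0.33), N9-C7 at 2.00 Å (0.46). For each new bond the path also has a midpoint of its own: C2-C4 reaches half of its change at 60% of the stretch of the path in which the bonds change, and N9-C7 reaches half of its change at 51% of that stretch.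

The top of the profile defines the barrier of the step. The path's own value is a barrier in electronic energy above the complex of the two partners at B3LYP-D3(BJ)/def2-SVP in the gas phase that comes to 24.5 kcal/mol. A single-point energy on the same geometries yields a barrier in electronic energy above the complex of the two partners at ωB97M-V/def2-TZVP//B3LYP-D3(BJ)/def2-SVP in the gas phase that comes to 27.1 kcal/mol.

What remains is the product side of the saddle point. The same two distances and their bond orders are the quantities to read there, along with the energy relative to the complex. In the computed path, at 77% of the stretch of the path in which the bonds change the electronic energy at B3LYP-D3(BJ)/def2-SVP in the gas phase is 12.3 kcal/mol above the complex of the two partners, with C2-C4 at 1.95 Å (bond order 0.68), N9-C7 at 1.67 Å (0.84).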